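What could the forecaster see? It had the drawing and nothing computed: `CC(=O)C1=CC(=O)[CH:7]=[CH:3]C1=O.C[C:10](=[O:4])[O:8][OH:1]>>CC(=O)C1=CC(=O)[C@@H:7]2[C@H:3](C1=O)[O:1]2.C[C:10]([OH:4])=[O:8]`. As drawn, from left to right, this step is an epoxidation of an alkene by a peracid (the Prilezhaev reaction). Partner A is `CC(=O)C1=CC(=O)[CH:7]=[CH:3]C1=O`, which bears C3 and C7, and partner B is `C[C:10](=[O:4])[O:8][OH:1]`, which bears O1, O4, O8, H1 and C10. In partner A, C3 and C7 are the two ring carbons of a double bond, each carrying one hydrogen and each joined to a ring carbonyl carbon. An acetyl group stands on the other ring double bond. In partner B, O1 carries H1 and is bonded to O8, O8 is bonded to C10, and C10 holds O4 by a double bond. The drawing shows that C7-O1, C3-O1 and H1-O4 form, and that O1-H1 and O1-O8 break. It leaves open how high the barrier stands, how long the changing bonds are at the transition state, and where on the path that transition state lies.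

The forecaster reasoned that the alkene would act as the nucleophile and the peracid as the electrophile. It reasoned that the two ring carbonyls and the acetyl group would pull electron density out of the double bond at C3 and C7. The forecaster concluded that the transition state would be late. With so little density to engage, the oxygen-oxygen stretching and the hydrogen shift were expected to have to make up for the weak donation from the alkene. The forecaster expected a free-energy barrier raised by this deactivation and by the entropy cost of bringing two molecules together. The forecaster pictured H1 still closer to O1 than to O4. O1-H1 would be stretched slightly past a normal hydroxyl bond. H1-O4 would already be short.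

The first thing to check is the geometry of the saddle point. How far has H1 come toward O4? The optimised structure has H1-O4 measuring 1.44 Å at the transition state. The forecast of 1.40 Å for H1-O4 proved 0.04 Å too short, which counts as a hit. And what of the bond that H1 is leaving? Partner B starts with O1-H1 measuring 0.99 Å at the reactant end of the path, and the saddle point has O1-H1 measuring 1.07 Å at the transition state. The forecast of 1.08 Å for O1-H1 proved 0.01 Å too long, which counts as a hit. The remaining bonds need checking too. The peroxide bond runs from O1-O8 measuring 1.43 Å at the reactant end of the path to O1-O8 measuring 1.88 Å at the transition state. On the ring side, the saddle point has C7-O1 measuring 2.02 Å and C3-O1 measuring 1.93 Å. In the finished product the new ring has C7-O1 measuring 1.43 Å at the product end of the path and C3-O1 measuring 1.42 Å.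

Distances alone leave open where this saddle point stands on the path. What has to be known is how much of each bond's change has happened. Charges are IAO charges and bond orders are Wiberg bond orders in the IAO basis, at B3LYP-D3(BJ)/def2-SVP. On the ring side, C7-O1 has covered 37% of the way to its product bond order at the transition state, and C3-O1 has covered 43% of the way to its product bond order. For the hydrogen, H1-O4 has covered 26% of the way to its product bond order, and O1-H1 has covered 25% of the way to its product bond order. At the peroxide link, O1-O8 has covered 51% of the way to its product bond order. Over the whole set of bonds, the several forming and breaking bonds have made 36% of their change in bond order on average. The blind forecast that the transition state would be late does not hold: the saddle point is early.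

That leaves the energies. Energies are given in free energy (harmonic, 1 atm) at ωB97M-V/def2-TZVP//B3LYP-D3(BJ)/def2-SVP in the gas phase and a barrier is counted from the separated molecules, unless something else is named. What is the overall balance of the step? The two sides differ by a reaction energy that comes to -43.4 kcal/mol in free energy (harmonic, 1 atm) between the separate, relaxed molecules of the two sides at ωB97M-V/def2-TZVP//B3LYP-D3(BJ)/def2-SVP in the gas phase. What does it cost to bring the partners into the shape of the saddle point? In the calculation, the 1.7 kcal/mol of electronic energy to distort partner A, the 33.3 kcal/mol of electronic energy to distort partner B and the electronic interaction energy of -17.6 kcal/mol between them add up to the barrier of 17.4 kcal/mol in electronic energy above the separated molecules at B3LYP-D3(BJ)/def2-SVP in the gas phase. How high is the barrier itself, and how far does the number depend on the method? The barrier in free energy (harmonic, 1 atm) above the separated molecules in the gas phase, always with the saddle point and the minima on both sides as optimised at B3LYP-D3(BJ)/def2-SVP, comes to 27.3 kcal/mol at B3LYP-D3(BJ)/def2-SVP, 26.7 kcal/mol at B3LYP-D3(BJ)/6-31G(d), 41.0 kcal/mol at M06-2X/6-311+G(d,p), 41.4 kcal/mol at M06-2X/6-31G(d) and 39.0 kcal/mol at ωB97M-V/def2-TZVP. The blind forecast of 34.0 kcal/mol for the barrier in free energy (harmonic, 1 atm) above the separated molecules at ωB97M-V/def2-TZVP//B3LYP-D3(BJ)/def2-SVP in the gas phase proved 5.0 kcal/mol too low.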